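`[CH:6]#[N+:9][CH2-:5].CN(C)C(=O)[C:1](C)=[CH2:4]>>CN(C)C(=O)[C@@:1]1(C)[CH2:5][N:9]=[CH:6][CH2:4]1`

`[CH:6]#[N+:9][CH2-:5].C[C:1](C=O)=[CH2:4]>>C[C@:1]1(C=O)[CH2:5][N:9]=[CH:6][CH2:4]1`

The pair shown is made of two reactions of a single class: from left to right as drawn, a 1,3-dipolar cycloaddition of a nitrile ylide to an alkene each time.

One group separates the two reactions: the dimethylcarbamoyl member has a dimethylcarbamoyl group on C1 where the formyl member has a formyl group. In both members the left-hand side holds two molecules. One is the nitrile ylide, with C6, bearing one hydrogen, at one end, N9 in the middle and the methylene carbon C5 at the other end; N9 carries a positive formal charge and C5 a negative one. The other is the alkene, with the methylene carbon C4 double-bonded to C1, and C1 bearing a methyl group and the changed group. The right-hand side is one molecule, a five-membered ring of C1, C4, C6, N9 and C5. Two bonds are new there: C6-C4 and C5-C1. The double bond C4-C1 drops to a single bond, and the carbon-nitrogen triple bond at C6 stands as a double bond. No pair of atoms bonded on the left-hand side is parted on the right-hand side, and the formal charges are gone. The changed group sits directly on C1, an atom whose bonds change: on the left-hand side on an alkene carbon, on the right-hand side on the ring carbon that carries the new bond C5-C1.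

A difference of 1.0 kcal/mol or less is too close to call; above that, the lower reaction energy is the more negative or less positive one; the level B3LYP-D3(BJ)/def2-SVP and the gas phase are common to the four reaction energies; a reaction energy is, for both members, the difference between the separate, relaxed molecules of the two sides, left-hand side subtracted from right-hand side; the structures of reactants and products were optimised once, at B3LYP-D3(BJ)/def2-SVP, and their harmonic frequencies come from that level too; the conditions behind a free energy are an ideal gas at 1 atm for each molecule, and 298.15 K; both reactions join two molecules into one; the entropy lost with the free motion of two molecules enters only the free energy, with a plus sign.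

Taken in electronic energy, the reaction energy is -67.7 kcal/mol in the dimethylcarbamoyl member's case and -65.7 kcal/mol in the formyl member's: the dimethylcarbamoyl member is lower in reaction energy by 2.0 kcal/mol.

The dimethylcarbamoyl member's reaction energy in free energy amounts to -48.4 kcal/mol, the formyl member's to -46.9 kcal/mol, so that the dimethylcarbamoyl member lies 1.5 kcal/mol lower.

The difference, the formyl member's reaction energy less the dimethylcarbamoyl member's, is what a formal exchange would cost or give: the formyl member's reaction forwards together with the dimethylcarbamoyl member's backwards.

On going from electronic energy to free energy the reaction energy of the dimethylcarbamoyl member shifts by +19.3 kcal/mol, the one of the formyl member by +18.8 kcal/mol; with its sign, the difference is +2.0 kcal/mol before and +1.5 kcal/mol after the change, 0.5 kcal/mol apart.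

For this class the count runs over 149 pairs, which draw on 176 reactions: by size, reaction energies shift by 19.3 kcal/mol in the median and differences change by 0.6 kcal/mol; eight in ten differences change by no more than 1.0 kcal/mol; a lower member can be named in electronic energy in 115 pairs: in free energy the same member is lower in 103, the other in none, and the call is too close in 12; this pair was itself counted.

Looking ahead to the next pair of this class, take the difference as it stands in electronic energy and use that value in free energy: eight pairs out of ten stay within 1.0 kcal/mol; the lower member stays the lower in 103 of 115 pairs that can be ranked; one reaction energy alone shifts by 19.3 kcal/mol in the median, at least double the 0.6 kcal/mol of a difference; the accuracy of the harmonic treatment is not what these counts test.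

Carried over unchanged, this pair's difference would be off by 0.5 kcal/mol, within the 1.0 kcal/mol allowed; the ranking is the same both times: the dimethylcarbamoyl member lies lower in electronic energy and in free energy.

How often such an estimate holds was counted on some computed cases of the class; for further cases it may hold less often.

B3LYP-D3(BJ)/def2-SVP puts the electronic reaction energies too high: on the same geometries ωB97M-V/def2-TZVP gives -74.3 kcal/mol for the dimethylcarbamoyl member and -72.7 kcal/mol for the formyl member.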